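`C[CH:4]=[O:9].C[C:1](=O)[NH2:7]`

How high does the barrier of this exchange with the amide come out once the hydrogen on C4 is swapped for a hydroxy group?

Start with the drawings. The amide `C[C:1]([NH2:7])=O` brings C1, which carries a methyl group, a carbonyl oxygen and the nitrogen N7. The partner is either `C[CH:4]=[O:9]` or `C[C:4](=[O:9])O`. In both, C4 carries a methyl group and a double bond to O9, and its third group is a hydrogen in one member and a hydroxy group in the other. The group that varies therefore sits directly on a reacting atom. C4-N7 forms, O9-C1 forms, C1-N7 breaks and C4-O9 drops to a single bond, and the reacting atoms make a ring of four atoms at the transition state.

From the structures alone, the forecaster reasoned that the barrier would depend mainly on how willing C4 was to accept the nitrogen. It expected the hydrogen member to offer an open carbonyl with no lone-pair donor attached. The forecaster reasoned that the hydroxy group would donate a lone pair into the carbonyl and that this conjugation would have to be given up on the way to the product. It also expected that product to lie high in energy and the transition state to inherit that cost. The forecaster concluded that the hydrogen member would have the lower barrier and that the gap would be a clear one.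

The level is ωB97M-V/def2-TZVP//B3LYP-D3(BJ)/def2-SVP in the gas phase and the energies are given in electronic energy, unless something else is named; a barrier is counted from the complex of the two partners. Now the two barriers: the blind forecast that the hydrogen member would have the lower barrier holds: the barrier in electronic energy above the complex of the two partners at ωB97M-V/def2-TZVP//B3LYP-D3(BJ)/def2-SVP in the gas phase for the hydrogen member, 42.0 kcal/mol, is lower than that for the hydroxy member, 53.3 kcal/mol. The blind forecast of 10.0 kcal/mol for the gap by which the hydrogen member would lie below the other, both barriers taken in electronic energy above the complex of the two partners at ωB97M-V/def2-TZVP//B3LYP-D3(BJ)/def2-SVP in the gas phase, came out 1.3 kcal/mol too small, which counts as a hit. In the calculation, the barrier in electronic energy above the complex of the two partners at ωB97M-V/def2-TZVP//B3LYP-D3(BJ)/def2-SVP in the gas phase of the hydroxy member lies 11.3 kcal/mol above that of the hydrogen member.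

Next come the transition states, one bond at a time. The group stands on C4. The next bond to ask about is C4-N7. By bond order is meant the Wiberg bond order in the IAO basis, at B3LYP-D3(BJ)/def2-SVP. N7-C4 at the transition state of the hydrogen member, 1.62 Å, and C4-N7 at the transition state of the hydroxy member, 1.63 Å, are about the same, and the share of its change in bond order that N7-C4 has made at the transition state of the hydrogen member, 69%, and the share of its change in bond order that C4-N7 has made at the transition state of the hydroxy member, 68%, are about the same.

Then comes O9-C1, the new bond to the amide's carbon. O9-C1 at the transition state of the hydroxy member, 1.88 Å, is shorter than C1-O9 at the transition state of the hydrogen member, 2.01 Å, and the share of its change in bond order that O9-C1 has made at the transition state of the hydroxy member, 32%, is larger than the share of its change in bond order that C1-O9 has made at the transition state of the hydrogen member, 25%.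

The bond that breaks is C1-N7. C1-N7 at the transition state of the hydrogen member, 1.60 Å, and that bond at the transition state of the hydroxy member, 1.62 Å, are about the same, and the share of its change in bond order that C1-N7 has made at the transition state of the hydrogen member, 41%, and that at the transition state of the hydroxy member, 44%, are about the same.

Now take each member on its own. At the transition state of the hydrogen member, C1-O9 is less advanced than N7-C4, and at the transition state of the hydrogen member, N7-C4 is further along than C1-N7. For the other member, C4-N7 is further along than O9-C1 at the transition state of the hydroxy member. As for the place of the saddle point along the path, the transition state is central in both members.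

That leaves the end of the step. The reaction energy in electronic energy between the minima at the two ends of the path at ωB97M-V/def2-TZVP//B3LYP-D3(BJ)/def2-SVP in the gas phase for the hydroxy member, 13.3 kcal/mol, is higher than that for the hydrogen member, -6.9 kcal/mol.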